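The left-hand side of the reaction holds two molecules. One has a three-membered carbon ring and a hydroxyl group, the other an ethyl group and a methyl group. The reaction as drawn is `C1CC1[CH2:4][OH:1].CC/[CH:6]=[N:5]/C>>C1CC1[CH:4]=[O:1].CC[CH2:6][NH:5]C`. As drawn, from left to right, this step is an uncatalysed transfer of two hydrogens from an alcohol to an imine.

C4 bears the ring, O1, H4 and one further hydrogen, and O1 bears H1. C6 is doubly bonded to N5 and bears the ethyl group and one hydrogen, and N5 bears the methyl group. No atom carries a formal charge on either side.

The right-hand side holds `[O:1]=[CH:4]C1CC1` and `CC[CH2:6][NH:5]C`. Reading across the arrow, H4 goes from C4 to C6 and H1 goes from O1 to N5. H4-C4 and O1-H1 break, and H4-C6 and H1-N5 form. C4-O1 rises to a double bond, and C6-N5 drops to a single bond. N5 then bears the former H1, C6 and the methyl group, and C4 keeps its ring and its further hydrogen. C6 then bears two hydrogens and the ethyl group besides N5. The ring, the ethyl group and the methyl group stand unchanged on both sides.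

The two hydrogens H1 and H4 carry the change from one molecule to the other, and these are the atoms to follow. By bond order is meant the Wiberg bond order in the IAO basis. Unless something else is named, an energy here is an electronic energy at B3LYP-D3(BJ)/def2-SVP in the gas phase and a barrier is counted from the complex of the two partners. Where do H1 and H4 stand near the start of the stretch in which the bonds change? At 6% of the stretch of the path in which the bonds change, the electronic energy at B3LYP-D3(BJ)/def2-SVP in the gas phase is 17.0 kcal/mol above the complex of the two partners, with H4-C6 at 1.85 Å (bond order 0.06), H1-N5 at 1.60 Å (0.16), H4-C4 at 1.11 Å (0.88), O1-H1 at 0.99 Å (0.72).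

C4 and O1 stay bonded on both sides of the arrow, as do C6 and N5. Where does the transition state lie? The transition state comes at 47% of the stretch of the path in which the bonds change.

How far along are the changing bonds there? Early or late is judged here by the bond orders: on average the four forming and breaking bonds have come 49% of their way at the transition state (early under 40%, late over 60%), which makes it central; the place on the way, in per cent of the stretch, is a second measure.

How high does the transition state stand? In the calculation, the climb comes out as a 31.2 kcal/mol barrier at B3LYP-D3(BJ)/def2-SVP in the gas phase, in electronic energy, above the complex of the two partners, beside a 36.6 kcal/mol barrier at ωB97M-V/def2-TZVP//B3LYP-D3(BJ)/def2-SVP in the gas phase, in electronic energy, above the complex of the two partners.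

The path runs in one stage. Turn again to H4-C6, H1-N5, H4-C4 and O1-H1: at 49% of the stretch of the path in which the bonds change, the electronic energy at B3LYP-D3(BJ)/def2-SVP in the gas phase is 31.0 kcal/mol above the complex of the two partners, with H4-C6 at 1.52 Å (bond order 0.35), H1-N5 at 1.12 Å (0.63), H4-C4 at 1.29 Å (0.56), O1-H1 at 1.40 Å (0.26). From the point at 49% of that stretch the energy has 33.5 kcal/mol yet to fall to the minimum at the product end of the path. The calculation puts the step at a -2.5 kcal/mol reaction energy at B3LYP-D3(BJ)/def2-SVP in the gas phase, in electronic energy, between the minima at the two ends of the path.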